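Look at the reacting atoms in `CN(C)C(=O)[C:7]1([S@@:6](C)=[O:4])CCC[CH2:3]1>>CN(C)C(=O)[C:7]1=[CH:3]CCC1.C[S:6][OH:4]`: C7 carries the dimethylamide group through its carbonyl carbon and also the sulfinyl sulfur S6, and its ring neighbour C3 is a methylene carrying H3. As drawn, from left to right, this step is a sulfoxide syn elimination. The reactant is a cyclopentane with both of those substituents on one ring carbon, and C7 bears no hydrogen. S6 bears a methyl group and the oxygen O4, and it is a stereocentre as drawn. H3 sits on C3, one ring bond away from C7, while O4 sits on S6, which is bonded to C7. H3 moves from carbon to oxygen: H3-C3 breaks and H3-O4 forms. C7-S6 breaks as well, taking the sulfur group off the ring. C3-C7 rises to a double bond, and S6-O4 drops to a single bond. Two molecules come out. One is a cyclopentene whose new double bond joins C7, bearing the dimethylamide group, to C3, now with a single hydrogen. The other is a small open molecule in which S6 carries the methyl group and O4, and O4 carries the former H3. Geometries from B3LYP-D3(BJ)/def2-SVP; on them electronic energies in the gas phase, barriers from the reactant at its lowest located minimum. This step's barrier is 19.7 kcal/mol at B3LYP/def2-SVP and 20.7 kcal/mol at B3LYP-D3(BJ)/def2-SVP: it moves by +1.0 kcal/mol. Computed alike, 121 steps of its class show a median move of +1.0 kcal/mol; between +0.1 kcal/mol and +2.1 kcal/mol fall eight of ten moves: this step lies inside that span. The allowance is larger than the size of the class's median move, +1.0 kcal/mol, and carries more weight; the barrier at B3LYP-D3(BJ)/def2-SVP of a next step computed alike is estimated by its barrier at B3LYP/def2-SVP with the class's median added, give or take 1.1 kcal/mol: in the class itself that held for eight of ten or more of the steps. With nothing added this step's barriers at B3LYP/def2-SVP and at B3LYP-D3(BJ)/def2-SVP lie 1.0 kcal/mol apart; the sum with the median is 20.7 kcal/mol, 0.0 kcal/mol the distance left: within the allowance. This step belongs to the 121 steps counted. On the same geometries the more reliable ωB97M-V/def2-TZVP gives this step a barrier of 33.5 kcal/mol.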